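`CCOC(=O)[C:7]1=[CH:2][O:3][C:1]1(C)C`

Student: What does trading the ethoxycarbonyl group on C7 for a 4-(methoxycarbonyl)phenyl group do to this ring opening?

Tutor: Let us begin with what both reactions share. Each reactant holds a four-membered ring with one oxygen and one carbon-carbon double bond in it, and two methyl groups sit on the saturated ring carbon. With labels on the reacting atoms, the ethoxycarbonyl member is drawn as `CCOC(=O)[C:7]1=[CH:2][O:3][C:1]1(C)C>>CCOC(=O)[C:7]([CH:2]=[O:3])=[C:1](C)C`, and the 4-(methoxycarbonyl)phenyl member as `COC(=O)c1ccc([C:7]2=[CH:2][O:3][C:1]2(C)C)cc1>>COC(=O)c1ccc([C:7]([CH:2]=[O:3])=[C:1](C)C)cc1`. In both, O3-C1 breaks, C2-C7 drops to a single bond, and O3-C2 and C7-C1 each rise to a double bond. The ring opens, and C2 ends up as an aldehyde carbon.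

Now the change. The group that varies sits on C7. As drawn, C7 neither gains nor loses a bond, and it is bonded to C1, one end of the breaking bond. In the ethoxycarbonyl member, the carbonyl carbon of the ester is bonded directly to C7. In the other member, a benzene ring stands between C7 and the ester group, which sits on the ring carbon opposite.

That leaves four questions. How high is each barrier? Where on the path does each transition state stand? What charge sits on each end of the breaking bond? Where does each reaction end?

One convention comes before the energies: what follows is electronic energy at ωB97M-V/def2-TZVP on geometries from B3LYP-D3(BJ)/def2-SVP in the gas phase wherever nothing else is named, with each barrier counted from the reactant at its lowest located minimum. For these two ring openings, going from the 4-(methoxycarbonyl)phenyl member to the ethoxycarbonyl member lowers the barrier in electronic energy above the reactant at its lowest located minimum at ωB97M-V/def2-TZVP//B3LYP-D3(BJ)/def2-SVP in the gas phase by 4.1 kcal/mol, from 27.8 kcal/mol to 23.7 kcal/mol.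

Let us turn to the transition states, and here the bond orders are of Wiberg's kind, in the IAO basis and the charges are IAO charges, at B3LYP-D3(BJ)/def2-SVP. Along the path from reactant to product, the transition state of the 4-(methoxycarbonyl)phenyl member is central, while the transition state of the ethoxycarbonyl member is late.

O3-C1 is the bond that breaks as drawn, and we can take its two ends in turn. Start with the oxygen end. The charge on O3 at the transition state of the 4-(methoxycarbonyl)phenyl member, -0.45 e, and that at the transition state of the ethoxycarbonyl member, -0.45 e, are about the same.

Now the carbon end, C1, the atom bonded to the carbon that bears the changed group. The charge on C1 at the transition state of the 4-(methoxycarbonyl)phenyl member, 0.28 e, is more negative than that at the transition state of the ethoxycarbonyl member, 0.31 e.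

Where does each reaction end? The reaction energy in electronic energy between the separate, relaxed molecules of the two sides at ωB97M-V/def2-TZVP//B3LYP-D3(BJ)/def2-SVP in the gas phase for the ethoxycarbonyl member, -14.8 kcal/mol, is higher than that for the 4-(methoxycarbonyl)phenyl member, -16.0 kcal/mol.

One more pair of barriers remains for you to set beside the pair we began with. The barrier in electronic energy above the reactant at its lowest located minimum at B3LYP-D3(BJ)/def2-SVP in the gas phase for the ethoxycarbonyl member, 20.0 kcal/mol, is lower than that for the 4-(methoxycarbonyl)phenyl member, 24.0 kcal/mol.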